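Which bonds have to be made and which broken in `O=C(O)c1cc(-c2ccc(C3CCNCC3)cc2)cc(-n2nn[c:4](C3CC3)[cH:8]2)c1.[CH3:2]>>O=C(O)c1cc(-c2ccc(C3CCNCC3)cc2)cc(N2N=N[C:4](C3CC3)[C@H:8]2[CH3:2])c1`? C8-C2 forms, and it is the one bond drawn as new. No bond is drawn as breaking, and C8-C4 drops to a single bond. As drawn, the step is an addition of a small carbon radical to a carbon of a five-membered aromatic ring.

What can be read off the drawing with no calculation at all? C8 carries a hydrogen and is bonded to the ring nitrogen that bears the benzene ring with the carboxylic acid group. C4 carries the cyclopropyl group and is bonded to a second ring nitrogen. In the drawn product, C8 is a stereocentre bearing the methyl group, and C4 carries the unpaired electron.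

That leaves open questions, and the drawing answers none of them. How close do C8 and C2 come at the saddle point? Where does C8-C4 lie there, compared with its lengths on the two sides?

The optimised structure has C8-C2 measuring 2.23 Å at the transition state, alongside C8-C4 measuring 1.40 Å at the transition state. To place that second length, both sides of the step are needed. The ring shows C8-C4 measuring 1.37 Å at the reactant end of the path and C8-C4 measuring 1.50 Å at the product end of the path. Beside these stands C8-C2 measuring 1.53 Å at the product end of the path.

What remains is the energy: how high is the barrier, and where does the step finish? For these numbers, all is gas phase and electronic energy, with the separated molecules as the zero, where nothing else is named. Geometries and energies were computed with OrbMol v2, a neural network potential. The step has a 6.4 kcal/mol barrier. Its balance is a -25.8 kcal/mol reaction energy, between the separate, relaxed molecules of the two sides. Only one starting conformer was followed. The potential was trained to reproduce ωB97M-V/def2-TZVPD. The numbers include one correction fitted to DFT on like steps: the energy of the separated reactants was raised by four tenths of a kcal/mol.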